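I begin with what the forecaster could see. It had the two drawn structures, the list of bonds that change, and the questions. It had no geometry and no energy of any kind.

I write the step down for myself: `C[C:4](=[O:9])[CH2:8]C[OH:3]>>C[C@@H:4]([OH:9])[C@H:8]1C[O:3]1`. The reactant is `CC(=O)CCO`, an open chain with a ketone group and a hydroxyl group. The product is `C[C@@H](O)[C@H]1CO1`, a three-membered ring with an oxygen in it, next to a carbon that carries a hydroxyl group.

I go through the bonds one at a time. C8-H8 breaks. C4-H8 forms. That is one hydrogen handed from a carbon to the carbon beside it. O3-H3 breaks. O9-H3 forms. That is the second hydrogen, handed from one oxygen to the other. C8-O3 forms and closes the small ring. C4-O9 drops to a single bond. The reacting atoms make a ring of six at the saddle point. I count them: H8, C4, O9, H3, O3, C8. Six it is.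

Now the forecast. The forecaster reasoned that the reactant gives up a strong double bond for a small ring and an ordinary alcohol. It therefore expected the product to lie above the reactant. From that it expected a late transition state, one that would look like the product.

The forecaster judged the hydrogen transfer between the two oxygens to be the easiest part of the motion. It expected H3 to be substantially bonded to O9 at the transition state, and it guessed an O9-H3 distance only somewhat stretched.

The forecaster thought the hydride shift the hardest part. It pictured H8 roughly between C8 and C4, and it guessed that C8-H8 would be long there.

For the barrier the forecaster reasoned from two things, an unfavourable reaction and three changes bundled into one motion. It expected a height typical of forced steps of this kind.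

Now I turn to the calculation.

The saddle point and the energies at B97-D3/def2-mSVP are those of the data set of Grambow, Pattanaik and Green: enthalpies in the gas phase, each side as the set optimised it. The set checked that the motion of the imaginary mode fits the bonds that change and reports no path followed down from the saddle point. Bond orders (Wiberg, IAO basis) and IAO charges are ours, at B3LYP-D3(BJ)/def2-SVP on the set's geometries, as is any energy named at that level.

I look at the carbon-bound hydrogen. The reactant has C8-H8 measuring 1.10 Å in the reactant. The saddle point shows C8-H8 measuring 1.83 Å at the transition state and C4-H8 measuring 1.18 Å. The product has C4-H8 measuring 1.10 Å in the product. In bond orders I find a C8-H8 bond order of 0.16 at the transition state and a C4-H8 bond order of 0.71. On how far each has come: C8-H8 stands at 83% of its change in bond order, and C4-H8 stands at 76% of its change in bond order.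

Next the oxygen-bound hydrogen. The reactant has O3-H3 measuring 0.98 Å in the reactant. The saddle point shows O3-H3 measuring 1.11 Å at the transition state and O9-H3 measuring 1.43 Å. On these two bonds: at the transition state, O9-H3 and O3-H3 are about equally far along. I set the two hydrogens side by side: C8-H8 is further along than O3-H3 at the transition state, and C4-H8 is further along than O9-H3 at the transition state.

Then the ring closure. The calculation gives C8-O3 measuring 2.07 Å at the transition state, against C8-O3 measuring 1.45 Å in the product. On its share: C8-O3 stands at 32% of its change in bond order at the transition state. Beside the bond that C8 gives up: at the transition state, C8-O3 is less advanced than C8-H8.

What about the carbonyl group? The calculation gives a C4-O9 bond order of 1.19 at the transition state. The charges there are O9 with a charge of -0.41 e in the reactant and O9 with a charge of -0.61 e at the transition state. For the carbon that hands over its hydrogen I find C8 with a charge of -0.31 e in the reactant and C8 with a charge of 0.03 e at the transition state.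

One figure for the whole set of bonds: on average the several forming and breaking bonds stand at 51% of their change in bond order.

Now the energies. The calculation gives a barrier above the reactant that comes to 68.3 kcal/mol. For the two sides it gives a reaction energy of 28.3 kcal/mol. For the way back it gives a reverse barrier of 40.0 kcal/mol above the product.

I take the verdicts item by item. On the look of the saddle point: the blind forecast that the transition state would be late does not hold: this is a central transition state. On the hydrogen between the oxygens: the blind forecast of 1.15 Å for O9-H3 at the transition state was 0.28 Å too short. On the breaking bond at C8: the forecast of 1.40 Å for C8-H8 was 0.43 Å too short. On the height: the blind forecast of 72.0 kcal/mol for the barrier was 3.7 kcal/mol too high.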